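Which bonds have to be made and broken in `O=[C:4]=[C:9](Cl)Cl.CC(C)(c1ccco1)[C:1]#[CH:6]>>CC(C)(c1ccco1)[C:1]1=[CH:6][C:9](Cl)(Cl)[C:4]1=O`? The step drawn here, read from left to right, is a [2+2] cycloaddition of a ketene with an alkyne to a cyclobutenone. Let us take the answer bond by bond. Two new bonds are needed, C9-C6 and C4-C1, and you can check that every atom of both molecules is still present in the product.

What is the molecule on the left? It is a ketene: C4 has a double bond to oxygen and a double bond to C9, and C9 carries two chlorine atoms.

And the molecule on the right? It is a terminal alkyne: C1 and C6 share a triple bond, and C6 carries the hydrogen. C1 carries a carbon with two methyl groups and a furan ring, which is attached at the ring position next to the furan oxygen.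

Where does each new bond go? C9, the carbon with the two chlorine atoms, is joined to C6, the carbon with the hydrogen. C4, the carbon with the oxygen, is joined to C1, the carbon with the substituent.

What becomes of the multiple bonds you started with? C9-C4 drops to a single bond, and the triple bond C1-C6 is a double bond in the product. In the drawn product you can count a four-membered ring of C1, C6, C9 and C4. C9 now has four single bonds: two to chlorine, one to C4 and one to C6.

Barriers are told in electronic energy, at B3LYP-D3(BJ)/def2-SVP; the structures are the gas-phase ones throughout, and a solvent model is laid on them in single-point calculations; every barrier is taken from the separated molecules. This step has a barrier of 9.2 kcal/mol in the gas phase and one of 6.2 kcal/mol in a conductor-like polarizable continuum model of acetonitrile, a shift of -3.0 kcal/mol with the change of medium. With 99 steps of this class counted, the shifts centre on a median of -1.7 kcal/mol, with eight of ten inside -3.1 kcal/mol to -0.4 kcal/mol; this step, itself counted, lies within that span. When a further step of the class is taken up, the estimate of the barrier in the conductor-like model of acetonitrile is the value in the gas phase less 1.7 kcal/mol; the margin that goes with the estimate is 1.4 kcal/mol (so far does the span reach from its median); no error of a continuum model is in that margin, only the spread of the shift; at 1.4 kcal/mol the margin is over half of the median's 1.7 kcal/mol: the rule says which way the barrier shifts rather than how far. On the present step 9.2 kcal/mol less 1.7 kcal/mol comes out at 7.5 kcal/mol, and the calculation in the conductor-like model of acetonitrile has 6.2 kcal/mol; the two lie 1.3 kcal/mol apart, inside the margin; with nothing taken off the gap would be 3.0 kcal/mol.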